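`FC(F)(F)c1ccc(/[C:4]([CH3:6])=[CH:5]/[CH:7]=[O:8])cc1`

Which groups sit on and next to the reacting atoms? A methyl group, C6, stands on C4 beside a phenyl ring, and an aldehyde group, C7 with O8, stands on C5 in `FC(F)(F)c1ccc(/[C:4]([CH3:6])=[CH:5]/[CH:7]=[O:8])cc1>>FC(F)(F)c1ccc([C:4](=[CH2:6])/[CH:5]=[CH:7]\[OH:8])cc1`. As drawn, from left to right, this step is a [1,5] sigmatropic shift of hydrogen from a methyl group, cis to the carbonyl group, to the oxygen of an enone or enal, giving a dienol.

What is the reactant? It is an enal with the chain C6, C4, C5, C7, O8. C4 carries the methyl carbon and the phenyl ring and is double-bonded to C5. C5 carries one hydrogen and is joined by a single bond to C7. C7 is the aldehyde carbon, with one hydrogen of its own and a double bond to O8. The ring bears a trifluoromethyl group para to C4. H6 is one of the three hydrogens on C6.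

What is the product? It is a dienol. C6 is now a methylene end with two hydrogens, and O8 is the oxygen of a hydroxyl group on C7. As drawn, C4 and O8 stand cis on the C5-C7 double bond.

Which bonds change, and between which atoms? H6 passes from C6 to O8: H6-C6 breaks and H6-O8 forms. C6-C4 rises to a double bond. C4-C5 drops to a single bond. C5-C7 rises to a double bond. C7-O8 drops to a single bond.

Every barrier here is an electronic energy at B3LYP-D3(BJ)/def2-SVP; the structures are the gas-phase ones throughout, and a solvent model is laid on them in single-point calculations; a barrier is counted from the reactant at its lowest located minimum. For this step the calculation gives a barrier of 26.3 kcal/mol in the gas phase and of 27.5 kcal/mol in a conductor-like polarizable continuum model of acetonitrile: a change of +1.2 kcal/mol. In the class as counted, 169 steps, a median shift of +1.1 kcal/mol is found, and a span of +0.7 kcal/mol to +1.5 kcal/mol for eight of ten; this step belongs to those counted and lies within that span. With a further step of the class in view, the estimate of the barrier in the conductor-like model of acetonitrile is the value in the gas phase plus 1.1 kcal/mol, plus or minus 0.4 kcal/mol (so far does the span reach from its median); the margin is on the shift alone, not on how true the continuum model is. Worked through for this step, 26.3 kcal/mol plus 1.1 kcal/mol equals 27.4 kcal/mol; computed in the conductor-like model of acetonitrile, the barrier is 27.5 kcal/mol, a distance of 0.1 kcal/mol, inside the margin; with nothing added the gap would be 1.2 kcal/mol.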